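Which bonds have to be made and broken here, and between which named atoms? You read them off the reaction as drawn: `[CH3:3][OH:5].C[C:8](C)=[N:9]c1cccc(C#N)c1>>[CH2:3]=[O:5].C[CH:8](C)[NH:9]c1cccc(C#N)c1`. As drawn, from left to right, this step is an uncatalysed transfer of two hydrogens from an alcohol to an imine.

Start with the two molecules on the left. The alcohol is methanol, `[CH3:3][OH:5]`. Its carbon, C3, carries three hydrogens, and H3 is one of them; its oxygen, O5, is bonded to C3 and to H5. The imine is `C[C:8](C)=[N:9]c1cccc(C#N)c1`. What sits at its carbon, C8? Two methyl groups, and a double bond to N9. And at N9? A benzene ring, with a cyano group meta to the nitrogen on that ring. As drawn, N9 carries no hydrogen of its own.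

Now the hydrogens: where does each one end up? H3 leaves C3 and lands on C8: H3-C3 breaks and H3-C8 forms. H5 leaves O5 and lands on N9: O5-H5 breaks and H5-N9 forms. Two further bonds change their order: C3-O5 rises to a double bond, and C8-N9 drops to a single bond. Six atoms carry these changes: H5, H3, C3, O5, C8 and N9. The methyl groups, the other two hydrogens on C3, the benzene ring and the cyano group stay as drawn.

What comes out on the right? Formaldehyde, `[CH2:3]=[O:5]`, with its new double bond between C3 and O5, and the amine `C[CH:8](C)[NH:9]c1cccc(C#N)c1`, where C8 now bears the former H3 and N9 now bears the former H5.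

Both barriers are electronic energies in the gas phase, counted from the separated molecules, on geometries from B3LYP-D3(BJ)/def2-SVP. +6.7 kcal/mol: by so much this step's barrier moves from B3LYP-D3(BJ)/def2-SVP, 19.3 kcal/mol, to B3LYP-D3(BJ)/def2-TZVP, 26.0 kcal/mol. Over 50 steps of the class, computed alike, that change has a median of +5.7 kcal/mol; its middle eight tenths run from +5.0 kcal/mol to +6.8 kcal/mol: this step lies inside that span. What to allow for on a next step of this class computed alike: 1.1 kcal/mol around the barrier at B3LYP-D3(BJ)/def2-SVP with the class's median added, as in eight of ten or more of these steps. For this step too the sum came within the allowance: 25.0 kcal/mol, 1.0 kcal/mol from its barrier at B3LYP-D3(BJ)/def2-TZVP; taken as it is, the barrier at B3LYP-D3(BJ)/def2-SVP misses that at B3LYP-D3(BJ)/def2-TZVP by 6.7 kcal/mol; this step is itself among the 50 steps counted.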